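Look at the reactant `C[C@@:4](C(=O)C(F)(F)F)([CH2:3][CH:1]=[CH2:8])[CH:2]=[CH2:5]` with me and start at C4. What sits on it? A methyl group, a ketone carbonyl that carries a trifluoromethyl group, the vinyl group made of C2 and C5, and the allyl chain that runs from C3 through C1 to C8. So C4 is a quaternary carbon, and two terminal alkenes hang from it with a chain of six carbon atoms between their ends.

Which bonds must change to reach the product `C/[C:4](C(=O)C(F)(F)F)=[CH:2]\[CH2:5][CH2:8][CH:1]=[CH2:3]`? C8-C5 forms between the two methylene ends. C3-C4 breaks. C1-C3 rises to a double bond and C4-C2 rises to a double bond, while C8-C1 drops to a single bond and C2-C5 drops to a single bond. In the product the double bond at C4 stands next to the carbonyl group. At the saddle point the reacting atoms form a ring of six atoms in a chair shape. The saddle point and the minima on both sides were optimised at B3LYP-D3(BJ)/def2-SVP; every other level is a single point on those structures.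

How high is the barrier, and how does the number depend on the level named beside it? A convention comes before any energy: what follows is electronic energy at B3LYP-D3(BJ)/def2-SVP in the gas phase wherever nothing else is named, with each barrier counted from the reactant at its lowest located minimum. With this settled, the barrier in electronic energy above the reactant at its lowest located minimum in the gas phase, always with the saddle point and the minima on both sides as optimised at B3LYP-D3(BJ)/def2-SVP, comes to 25.0 kcal/mol at B3LYP-D3(BJ)/def2-SVP, 24.2 kcal/mol at B3LYP-D3(BJ)/6-31G(d), 31.3 kcal/mol at M06-2X/6-311+G(d,p) and 33.4 kcal/mol at ωB97X-D/def2-TZVP.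

And the reaction energies? At the geometry's own level you get a reaction energy of -7.4 kcal/mol in electronic energy between the separate, relaxed molecules of the two sides at B3LYP-D3(BJ)/def2-SVP in the gas phase. The other basis set with this functional yields a reaction energy of -8.1 kcal/mol in electronic energy between the separate, relaxed molecules of the two sides at B3LYP-D3(BJ)/6-31G(d)//B3LYP-D3(BJ)/def2-SVP in the gas phase. Next comes a reaction energy of -5.2 kcal/mol in electronic energy between the separate, relaxed molecules of the two sides at M06-2X/6-311+G(d,p)//B3LYP-D3(BJ)/def2-SVP in the gas phase. The remaining level has a reaction energy of -7.4 kcal/mol in electronic energy between the separate, relaxed molecules of the two sides at ωB97X-D/def2-TZVP//B3LYP-D3(BJ)/def2-SVP in the gas phase.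

Now the shifts of the barrier, in the same order of levels. Set against B3LYP-D3(BJ)/def2-SVP, B3LYP-D3(BJ)/6-31G(d)//B3LYP-D3(BJ)/def2-SVP moves the barrier, counted from the reactant at its lowest located minimum, by 0.9 kcal/mol, which counts as about the same, both in electronic energy in the gas phase. Set against B3LYP-D3(BJ)/def2-SVP, M06-2X/6-311+G(d,p)//B3LYP-D3(BJ)/def2-SVP raises the barrier, counted from the reactant at its lowest located minimum, by 6.2 kcal/mol, both in electronic energy in the gas phase. Set against B3LYP-D3(BJ)/def2-SVP, ωB97X-D/def2-TZVP//B3LYP-D3(BJ)/def2-SVP raises the barrier, counted from the reactant at its lowest located minimum, by 8.4 kcal/mol, both in electronic energy in the gas phase.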